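`C=[C:5]1[O:2][C:3](=O)[C@:7]1(C)c1ccoc1`

Two bonds to break, C7-C5 and C3-O2, in `C=[C:5]1[O:2][C:3](=O)[C@:7]1(C)c1ccoc1>>C=[C:5]=[O:2].C[C:7](c1ccoc1)=[C:3]=O`. The step drawn here, read from left to right, is a [2+2] cycloreversion of a 4-alkylidene beta-lactone to two ketenes. No bond forms here between atoms that start out apart. The reactant, `C=[C:5]1[O:2][C:3](=O)[C@:7]1(C)c1ccoc1`, has a four-membered ring made of C5, O2, C3 and C7. C5 carries an exocyclic methylene group. C3 is the lactone carbonyl carbon, with its own exocyclic oxygen, and O2 is the ring oxygen between C3 and C5. C7 is the drawn stereocentre: it holds a methyl group and a furan ring joined through its beta carbon. Note for later: the two breaking bonds sit opposite each other in the ring, which gives two pairs, C5 with O2 and C7 with C3. C5-O2 rises to a double bond. C7-C3 rises to a double bond too. One product is `C=C=O`, the parent ketene. The other is `C[C:7](=[C:3]=O)c1ccoc1`, with the methyl group and the furan ring on its C7 end and no stereo mark drawn there.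

The barriers told here are electronic energies, all at B3LYP-D3(BJ)/def2-SVP; nothing was optimised in a solvent model: the gas-phase geometries are kept, and the energy in such a model is computed on them as they are; every barrier is taken from the reactant at its lowest located minimum. For this step the calculation gives a barrier of 46.9 kcal/mol in the gas phase and of 45.2 kcal/mol in a conductor-like polarizable continuum model of toluene; that makes a shift of -1.7 kcal/mol. Taking the 55 counted steps of the class together, the shifts centre on a median of -2.5 kcal/mol, with eight of ten inside -3.6 kcal/mol to -1.5 kcal/mol; this step, itself counted, lies within that span. If a further step of this class is in question, its barrier in the gas phase less 2.5 kcal/mol stands for the one in the conductor-like model of toluene, plus or minus 1.1 kcal/mol, the farthest that the span runs from its median; the margin is as wide as the shift scatters in the class and says nothing of a model's accuracy. Taking this step as the case, 46.9 kcal/mol less 2.5 kcal/mol is 44.4 kcal/mol; the barrier computed in the conductor-like model of toluene is 45.2 kcal/mol, and that leaves 0.8 kcal/mol, inside the margin; with nothing taken off the gap would be 1.7 kcal/mol.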